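The azide `Clc1ccccc1[N:2]=[N+:9]=[N-:8]` is a chain of three nitrogens. N2 carries a benzene ring, with a chlorine on the ring carbon next to the point of attachment. N9 stands in the middle, and N8 is the terminal atom, with no substituent. Its partner `C1C[CH:6]=[CH:1]O1` is a ring of five atoms with one double bond, C1-C6. C1 bears the ring oxygen, C6 is bonded to a methylene carbon of the ring, and each of the two carries one hydrogen.

Which bonds can these two molecules make? The chain ends N2 and N8 must each bond to a carbon, and there are two ways to pair them. Path 1 joins N2 to C6 and N8 to C1: `Clc1ccccc1[N:2]=[N+:9]=[N-:8].C1C[CH:6]=[CH:1]O1>>Clc1ccccc1[N:2]1[N:9]=[N:8][C@H:1]2OCC[C@@H:6]12`. Path 2 joins N2 to C1 and N8 to C6: `Clc1ccccc1[N:2]=[N+:9]=[N-:8].C1C[CH:6]=[CH:1]O1>>Clc1ccccc1[N:2]1[N:9]=[N:8][C@@H:6]2CCO[C@H:1]12`. Two bonds form on each path, and the reacting atoms make a ring of five atoms at each transition state. On both paths C1-C6 drops to a single bond, and N2-N9 drops to a single bond. In the product of path 1, C1 carries the ring oxygen and N8; in the product of path 2, C1 carries the ring oxygen and N2.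

Which pairing should have the lower barrier? One would expect the oxygen on C1 to push electron density onto C6. The forecaster reasoned that C6 would be the nucleophilic carbon and C1 the electrophilic one. It thought that the alkene's filled orbital would be largest on C6, and that the azide's empty orbital would be largest on N8. Pairing N8 with C6 should suit the polarity of both partners. The other pairing would work against it. The forecaster expected that path 2 would have the lower barrier, and that the gap between the two barriers would be clear.

Unless something else is named, an energy here is an electronic energy at ωB97M-V/def2-TZVP on geometries from B3LYP-D3(BJ)/def2-SVP in the gas phase and a barrier is counted from the separated molecules. Now the two barriers. The blind forecast that path 2 would have the lower barrier holds: the barrier in electronic energy above the separated molecules at ωB97M-V/def2-TZVP//B3LYP-D3(BJ)/def2-SVP in the gas phase on path 2, 14.7 kcal/mol, is lower than that on path 1, 18.3 kcal/mol. Next, the size of the gap between them. The blind forecast of 4.0 kcal/mol for the gap by which path 2 would lie below the other, both barriers taken in electronic energy above the separated molecules at ωB97M-V/def2-TZVP//B3LYP-D3(BJ)/def2-SVP in the gas phase, came out 0.4 kcal/mol too large, which counts as a hit. In the calculation, path 2 is favoured over path 1, of the paths computed, and the barrier in electronic energy above the separated molecules at ωB97M-V/def2-TZVP//B3LYP-D3(BJ)/def2-SVP in the gas phase of path 1 lies 3.6 kcal/mol above that of path 2.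

Bond orders are Wiberg bond orders in the IAO basis and charges are IAO charges, at B3LYP-D3(BJ)/def2-SVP. How do the two transition states stand on their paths? On position, the transition state is early in both paths. The two paths are about the same in the mean share of their change in bond order that the two forming bonds have made and the charge on N8, all at the transition state.

Where, then, do they part? One place is the balance between the two new bonds. The synchronicity at the transition state of path 1, 0.94, is larger than that at the transition state of path 2, 0.76. For path 2 the two new bonds can be named: at the transition state of path 2, N2-C1 is less advanced than N8-C6.

What do the reacting atoms carry at these points? The atom that bears the benzene ring on both paths is N2. The charge on N2 at the transition state of path 2, -0.23 e, is more negative than that at the transition state of path 1, -0.20 e. The two carbons are C1 and C6. Path 2 shows a charge of 0.11 e on C1 at the transition state of path 2 and a charge of -0.19 e on C6. Path 1 shows a charge of 0.06 e on C1 at the transition state of path 1 and a charge of -0.15 e on C6.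

What do the two products come to? Each holds the new ring of five atoms fused to the old ring at C1 and C6. The reaction energy in electronic energy between the separate, relaxed molecules of the two sides at ωB97M-V/def2-TZVP//B3LYP-D3(BJ)/def2-SVP in the gas phase on path 1, -33.4 kcal/mol, is higher than that on path 2, -38.5 kcal/mol.

One further pair of barriers remains. The barrier in electronic energy above the separated molecules at B3LYP-D3(BJ)/def2-SVP in the gas phase on path 1, 11.9 kcal/mol, is higher than that on path 2, 8.5 kcal/mol.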